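`CCOC(=O)[C:2]1=[CH:4][CH:1]=[CH:8][C@@:3]1(C)[CH:5]=O`

Read the drawing first. The ring has five carbons: C2, C4, C1, C8 and C3. C3 is the saturated ring carbon, and it carries a methyl group and the formyl carbon C5. Next to it sits C2, which carries the ethyl ester group and a double bond to C4. On its other side C3 is joined to C8, and C8 is double bonded to C1.

The step as drawn is `CCOC(=O)[C:2]1=[CH:4][CH:1]=[CH:8][C@@:3]1(C)[CH:5]=O>>CCOC(=O)[C@:2]1([CH:5]=O)[CH:4]=[CH:1][CH:8]=[C:3]1C`.

The step drawn here, read from left to right, is a [1,5]-sigmatropic shift of an acyl group around a cyclopentadiene ring.

On the right-hand side C2 is the saturated carbon, holding both the ester group and the formyl group. C3 now carries the methyl group on a double bond to C8. So C5-C2 forms and C5-C3 breaks. In the drawing C3-C8 and C4-C1 each rise to a double bond, and C2-C4 and C1-C8 each drop to a single bond.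

From these structures one would expect an acyl group to move easily around the ring. The forecaster reasoned that the carbonyl carbon C5 could pass through a bridging arrangement over the end carbons of the diene. It argued that this should bring the barrier below what an alkyl group would need. The forecaster expected the step to be somewhat uphill, since the ester group on C2 would give up its conjugation with the diene. The forecaster pictured the bond to C2 forming as the bond to C3 breaks, through a single bridged structure with no intermediate. It concluded that the path would run in one stage, with both bond changes going together and the transition state near the centre.

Now to the calculation. The atoms to watch along the path are C5, C2 and C3. Barriers are counted from the minimum at the reactant end of the path; unless something else is named they are given in electronic energy, in the gas phase, at B3LYP-D3(BJ)/def2-SVP. Bond orders are Wiberg bond orders in the IAO basis and charges are IAO charges.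

Around C5, at 1% of the stretch of the path in which the bonds change the electronic energy at B3LYP-D3(BJ)/def2-SVP in the gas phase is 4.3 kcal/mol above the minimum at the reactant end of the path, with C5-C2 at 2.32 Å (bond order 0.05), C5-C3 at 1.58 Å (0.86).

Where does the transition state lie? The transition state lies at 50% of the stretch of the path in which the bonds change. For its position by bond order, the blind forecast that the transition state would be central holds: the two forming and breaking bonds have made 53% of their change in bond order at the transition state, on average: by that measure (under 40% early, over 60% late) it is central; where it lies on the way, in per cent of the stretch, is another measure.

How high is the climb? The calculation gives a barrier in electronic energy above the minimum at the reactant end of the path at ωB97M-V/def2-TZVP//B3LYP-D3(BJ)/def2-SVP in the gas phase that comes to 25.0 kcal/mol. Beside it stands a barrier in electronic energy above the minimum at the reactant end of the path at B3LYP-D3(BJ)/def2-SVP in the gas phase that comes to 22.8 kcal/mol. The blind forecast of 26.0 kcal/mol for the barrier in electronic energy above the minimum at the reactant end of the path at B3LYP-D3(BJ)/def2-SVP in the gas phase was 3.2 kcal/mol too high.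

The blind forecast that the path would run in one stage holds: the path runs in one stage. As to the sequence at C5, the forecast that the two bonds would change together along the path is left without a verdict here.

Back at C5, at 99% of the stretch of the path in which the bonds change the electronic energy at B3LYP-D3(BJ)/def2-SVP in the gas phase is 9.2 kcal/mol above the minimum at the reactant end of the path, with C5-C2 at 1.59 Å (bond order 0.84), C5-C3 at 2.35 Å (0.05). At 99% of that stretch the path is not yet at its end: the energy there lies 3.7 kcal/mol above the minimum at the product end of the path. The step has a reaction energy of 5.5 kcal/mol in electronic energy between the minima at the two ends of the path at B3LYP-D3(BJ)/def2-SVP in the gas phase.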